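Bonds to make and break, reading `Clc1ccc(/[CH:3]=[S+:7]/[O-:4])cc1.C[C:1]#[C:6]C(F)F>>C[C:1]1=[C:6](C(F)F)[C@H:3](c2ccc(Cl)cc2)[S:7][O:4]1` from left to right: C3-C6 and O4-C1 have to form, and no bond breaks outright as drawn. As drawn, from left to right, this step is a 1,3-dipolar cycloaddition of a sulfine (a thiocarbonyl oxide) to an alkyne.

The sulfine is `[O-:4]/[S+:7]=[CH:3]/c1ccc(Cl)cc1`. Its carbon C3 carries one hydrogen and a para-chlorophenyl ring, and a double bond joins it to S7. A single bond joins S7 to O4 as drawn, with the formal positive charge on S7 and the formal negative charge on O4. The three-atom unit therefore runs C3, S7, O4, with S7 in the middle and C3 and O4 as its two ends.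

The alkyne is `C[C:1]#[C:6]C(F)F`. Its triple bond joins C1 and C6. C1 carries a methyl group and C6 carries a difluoromethyl group. The labels give the pairing: C3 goes to C6, the carbon with the difluoromethyl group, and O4 goes to C1, the carbon with the methyl group.

C3-S7 drops to a single bond. C6-C1 goes from a triple bond to a double bond as drawn. O4-S7 is drawn as a single bond on both sides of the arrow. At the saddle point the reacting atoms form a ring of five atoms.

New in the product `C[C:1]1=[C:6](C(F)F)[C@H:3](c2ccc(Cl)cc2)[S:7][O:4]1` is a neutral ring of five atoms, with C1 and C6 as its double-bonded pair. C3 now bears its hydrogen, its para-chlorophenyl ring, C6 and S7, and is drawn as a stereocentre. S7 bears C3 and O4, with no formal charge left on it or on O4.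

Both barriers are electronic energies in the gas phase, counted from the complex of the two partners, on geometries from B3LYP-D3(BJ)/def2-SVP. From B3LYP/def2-SVP to B3LYP-D3(BJ)/def2-SVP this step's barrier goes from 19.9 kcal/mol to 16.1 kcal/mol: by -3.8 kcal/mol. That move has a median of -2.6 kcal/mol in its class (45 steps computed alike) and runs from -4.0 kcal/mol to -1.4 kcal/mol in eight of ten: this step lies inside that span. Add the class's median to a barrier at B3LYP/def2-SVP: in eight of ten or more of these steps the sum lay within 1.4 kcal/mol of the barrier at B3LYP-D3(BJ)/def2-SVP; on a next step of the class allow for as much. For this step too the sum came within the allowance: 17.3 kcal/mol, 1.2 kcal/mol from its barrier at B3LYP-D3(BJ)/def2-SVP; with nothing added the two barriers lie 3.8 kcal/mol apart; this step is itself among the 45 steps counted.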